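Let us start with what is on the board: `CS/[CH:5]=[CH:1]/[CH:7]=[CH2:2].CC(=O)OC[CH:3]=[O:8]>>CS[C@@H:5]1[CH:1]=[CH:7][CH2:2][O:8][C@@H:3]1COC(C)=O`. The diene `[CH2:2]=[CH:7]/[CH:1]=[CH:5]/SC` has a methylthio group on C5, at one of its ends, and a methylene end at C2. The aldehyde `CC(=O)OC[CH:3]=[O:8]` has its acetoxymethyl group on C3, the carbonyl carbon. In the second member, that same position holds the oxazol-2-yl ring of `[O:8]=[CH:3]c1ncco1`, and the diene stays as it is. Two bonds form, C5-C3 and C2-O8. C5-C1 and C7-C2 drop to single bonds, C1-C7 rises to a double bond, and C3-O8 drops to a single bond. In both members the reacting atoms form a ring of six atoms at an endo transition state. The one change we have made sits directly on C3, an atom that gains a bond.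

What should that change do? The forecaster argued that the methylthio group would make the diene the electron-rich partner and that the aldehyde carbonyl would govern the reaction as acceptor. The forecaster reasoned that the ester group would pull on the carbonyl only through a saturated methylene. It expected the oxazol-2-yl ring to lower the acceptor level of the carbonyl by conjugation. It expected the oxazol-2-yl member to have the lower barrier. It guessed a size for that gap as well.

Unless something else is named, an energy here is an electronic energy at ωB97M-V/def2-TZVP on geometries from B3LYP-D3(BJ)/def2-SVP in the gas phase and a barrier is counted from the separated molecules. The blind forecast that the oxazol-2-yl member would have the lower barrier holds: the barrier in electronic energy above the separated molecules at ωB97M-V/def2-TZVP//B3LYP-D3(BJ)/def2-SVP in the gas phase for the acetoxymethyl member, 24.1 kcal/mol, is higher than that for the oxazol-2-yl member, 22.9 kcal/mol. On the size of the gap, the blind forecast of 3.0 kcal/mol for the gap by which the oxazol-2-yl member would lie below the other, both barriers taken in electronic energy above the separated molecules at ωB97M-V/def2-TZVP//B3LYP-D3(BJ)/def2-SVP in the gas phase, came out 1.8 kcal/mol too large, which counts as a hit. Set side by side, the barrier in electronic energy above the separated molecules at ωB97M-V/def2-TZVP//B3LYP-D3(BJ)/def2-SVP in the gas phase of the oxazol-2-yl member lies 1.2 kcal/mol below that of the acetoxymethyl member.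

Now we go to the two transition states, one bond at a time. The varied group stands on C3. The bond to ask about now is C5-C3. C5-C3 at the transition state of the oxazol-2-yl member, 2.22 Å, is longer than that bond at the transition state of the acetoxymethyl member, 2.08 Å. Across the ring we come to the bond at the carbonyl oxygen. C2-O8 at the transition state of the oxazol-2-yl member, 1.84 Å, is shorter than that bond at the transition state of the acetoxymethyl member, 1.93 Å.

Let us bring in the bond orders: bond orders are Wiberg bond orders in the IAO basis, at B3LYP-D3(BJ)/def2-SVP. The mean share of their change in bond order that the two forming bonds have made at the transition state of the acetoxymethyl member, 45%, and that at the transition state of the oxazol-2-yl member, 44%, are about the same. How evenly do the two forming bonds change? The synchronicity at the transition state of the oxazol-2-yl member, 0.85, is smaller than that at the transition state of the acetoxymethyl member, 0.96. Along the path, the transition state is central in both members.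

Where does the step end? The reaction energy in electronic energy between the separate, relaxed molecules of the two sides at ωB97M-V/def2-TZVP//B3LYP-D3(BJ)/def2-SVP in the gas phase for the oxazol-2-yl member, -25.3 kcal/mol, is higher than that for the acetoxymethyl member, -28.6 kcal/mol. Before we close, we look at the two barriers once more, and the barrier in electronic energy above the separated molecules at B3LYP-D3(BJ)/def2-SVP in the gas phase for the acetoxymethyl member, 16.9 kcal/mol, and that for the oxazol-2-yl member, 16.4 kcal/mol, are about the same.

Does the C5-C3 distance at the transition state go along with the barrier in this pair?

In this pair the lower barrier in electronic energy above the separated molecules at ωB97M-V/def2-TZVP//B3LYP-D3(BJ)/def2-SVP in the gas phase goes with the longer C5-C3 distance at the transition state.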